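`CS[C:2]([O:4][CH2:5][C:6](c1ncco1)=[CH2:7])=[S:1]`

C2 carries a methylthio group, a double bond to S1 and a single bond to O4, and C6 carries an oxazole ring through the ring carbon between its nitrogen and oxygen, in the reaction `CS[C:2]([O:4][CH2:5][C:6](c1ncco1)=[CH2:7])=[S:1]>>CS[C:2](=[O:4])[S:1][CH2:7][C:6](c1ncco1)=[CH2:5]`. The step drawn here, read from left to right, is a [3,3] rearrangement of an O-allylic thiono compound to the S-allylic thiolo compound, drawn as one step. The reactant is a dithiocarbonate whose O4 is bonded to the methylene carbon C5. C5 is bonded to C6, and C6 is doubly bonded to the terminal methylene carbon C7. The product is also a dithiocarbonate, with its allylic methylene carbon now C7, bonded to S1, and with C5 as the terminal methylene carbon. S1-C7 forms, and O4-C5 breaks. C2-O4 rises to a double bond, and S1-C2 drops to a single bond. C5-C6 rises to a double bond, and C6-C7 drops to a single bond. At the saddle point the reacting atoms form a ring of six atoms, a chair. Barriers are told in electronic energy, at B3LYP-D3(BJ)/def2-SVP; the geometries are those optimised in the gas phase, and a solvent model enters by single-point energies on them; a barrier is counted from the reactant at its lowest located minimum. The barrier of this step is 25.2 kcal/mol in the gas phase, 24.6 kcal/mol in a conductor-like polarizable continuum model of toluene: a change of -0.6 kcal/mol. Among the steps counted for the class, 367 in all, the shift of the barrier has -0.9 kcal/mol as its median and -1.3 kcal/mol to -0.3 kcal/mol as the span of eight in ten; this step belongs to those counted and lies within that span. If a further step of this class is in question, the estimate of the barrier in the conductor-like model of toluene is the value in the gas phase less 0.9 kcal/mol, the margin being 0.6 kcal/mol, the farthest that the span runs from its median; that margin is on the change of medium alone; the margin of this class is larger than half of its median shift (0.6 kcal/mol against 0.9 kcal/mol): in eight of ten counted steps the barrier shifts the same way, by -1.3 kcal/mol at one end and -0.3 kcal/mol at the other. Worked through for this step, 25.2 kcal/mol less 0.9 kcal/mol equals 24.3 kcal/mol; the barrier computed in the conductor-like model of toluene is 24.6 kcal/mol; the two lie 0.3 kcal/mol apart, inside the margin; with nothing taken off the gap would be 0.6 kcal/mol.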